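What does this ring do, atom by atom, when it turns into the product?

Start with what sits on and next to the reacting atoms in `F[C:4]1=[CH:2][CH2:1][CH:8]=[CH:11][CH2:6]1>>F[c:4]1[cH:2][cH:1][cH:8][cH:11][cH:6]1.[H][H]`. The step drawn here, read from left to right, is a loss of dihydrogen from a cyclohexa-1,4-diene to an arene.

The reactant `F[C:4]1=[CH:2][CH2:1][CH:8]=[CH:11][CH2:6]1` is a six-membered carbon ring with seven hydrogens, and two of them, H1 and H6, are the pair that reacts. H1 sits on C1 and H6 sits on C6. Each of these two carbons is a methylene group, so each bears one further hydrogen beside the reacting one. C1 and C6 stand opposite each other in the ring, with C2 and C4 between them on one side and C8 and C11 on the other. The only substituent on the ring is a fluorine atom on C4, which makes the fluorine-bearing carbon a direct neighbour of C6 and two bonds away from C1. C2, C8 and C11 each carry one hydrogen. The double bonds as drawn are C2-C4 and C8-C11, so each methylene carbon is flanked by one end of each double bond, and the fluorine stands on a double-bonded carbon.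

Two bonds break, C1-H1 and C6-H6, and one forms, H1-H6, which takes both hydrogens off the ring as one molecule. Within the ring, C1-C2, C1-C8, C4-C6 and C6-C11 are single bonds as drawn in the reactant, and each gains double-bond character. C2-C4 and C8-C11 each give up double-bond character. The carbon-fluorine bond stays as drawn.

The products are `[H][H]` and `F[c:4]1[cH:2][cH:1][cH:8][cH:11][cH:6]1`, which is fluorobenzene: the ring is now a benzene ring, and C1 and C6 each bear one hydrogen.

Counted from the reactant at its lowest located minimum; in this class one molecule passes through the saddle point; all at B3LYP-D3(BJ)/def2-SVP in the gas phase, the geometries and harmonic frequencies too. Vibrations keep half a quantum each even at absolute zero: the zero-point energy; its change on the way to the saddle point goes into the barrier. This reaction's barrier: 50.2 kcal/mol in electronic energy, 45.5 kcal/mol with zero-point energy; the correction is -4.7 kcal/mol. 74 reactions counted for the class: a median correction of -4.6 kcal/mol, four in five between -5.0 kcal/mol and -4.4 kcal/mol. A margin of 0.4 kcal/mol around the electronic barrier less 4.6 kcal/mol took in at least four in five of these reactions: keep it for a further reaction. Here: 50.2 kcal/mol less 4.6 kcal/mol leaves 45.6 kcal/mol, against 45.5 kcal/mol computed: 0.1 kcal/mol apart, inside the margin.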